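What did the forecaster have in front of it? The drawn reactant `N[C:1]1=[C:9](O)C[CH:7]=[N:2]O1`, the drawn product `N[C@]12ON1[C@H]1C[C@]12O`, the list of bonds that change, the method and the medium. No energy, no length, no bond order. I start from the same place.

I read the reactant. It is a six-membered ring. C1 carries the amino group and is double-bonded to C9. C9 carries the hydroxyl group. Then comes a methylene carbon, then C7, which is double-bonded to N2. N2 is joined to the ring oxygen, and the oxygen goes back to C1. Written with labels, the step is `N[C:1]1=[C:9](O)C[CH:7]=[N:2]O1>>N[C@:1]12O[N:2]1[C@H:7]1C[C@:9]12O`.

Now the bonds. C9-C7 forms. C1-N2 forms. C1-C9 drops to a single bond. C7-N2 drops to a single bond. I commit to that list and move on.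

I read the product. C1, N2 and the oxygen make a three-membered ring. C9, the methylene carbon and C7 make another three-membered ring. C1, C9, C7 and N2 close a four-membered ring that shares an edge with each of them.

Now the forecast. The forecaster reasoned that two double bonds joining across one ring amount to a formal two-plus-two addition. It reasoned that such a thermal path should be disfavoured by orbital symmetry. The forecaster thought that a product of three small rings sharing edges would lie high above the reactant. From both points it expected a very high barrier, above ordinary pericyclic values.

On the bonds, the forecaster pictured C9 as the nucleophilic end of the carbon-carbon double bond and C7 as the electrophilic end of the carbon-nitrogen double bond. It therefore expected C9-C7 to be the more advanced contact at the saddle point, and it expected C1-N2 to stay the longer one. The forecaster argued that so costly a product should pull the transition state toward itself, so that it would come late.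

Now the calculation, one item at a time. I take the geometry of the saddle point before anything else. The reacting atoms form a ring of four atoms there. I ask about the carbon-carbon contact. The optimised structure has C9-C7 measuring 1.49 Å at the transition state. For comparison, the finished bond is C9-C7 measuring 1.51 Å at the product end of the path. On this length, the blind forecast of 1.85 Å for C9-C7 at the transition state is 0.36 Å longer than the calculated value.

Next the carbon-nitrogen contact. I find C1-N2 measuring 1.93 Å. In the finished molecule I read C1-N2 measuring 1.46 Å at the product end of the path. The blind forecast of 2.05 Å for C1-N2 at the transition state is 0.12 Å longer than the calculated value and counts as a hit.

How far along is each bond? I need a convention here: by bond order is meant the Wiberg bond order in the IAO basis, by charge the IAO charge, at B3LYP-D3(BJ)/def2-SVP. With that fixed, C9-C7 stands at 99% of its change in bond order at the transition state. As for the other one, C1-N2 stands at 38% of its change in bond order. Averaged, the two forming bonds have made 69% of their change in bond order on average. That brings me to where the saddle point sits on the path: the blind forecast that the transition state would be late holds: the transition state is late.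

Only the energies are left. One more convention: unless something else is named, an energy here is an electronic energy at ωB97M-V/def2-TZVP on geometries from B3LYP-D3(BJ)/def2-SVP in the gas phase, and a barrier is counted from the minimum at the reactant end of the path. What does the product cost? The two ends of the path are separated by a reaction energy in electronic energy between the minima at the two ends of the path at ωB97M-V/def2-TZVP//B3LYP-D3(BJ)/def2-SVP in the gas phase that comes to 54.1 kcal/mol. How high is the climb? The calculation finds a 68.2 kcal/mol barrier in electronic energy above the minimum at the reactant end of the path at ωB97M-V/def2-TZVP//B3LYP-D3(BJ)/def2-SVP in the gas phase. Against that number, the blind forecast of 55.0 kcal/mol for the barrier in electronic energy above the minimum at the reactant end of the path at ωB97M-V/def2-TZVP//B3LYP-D3(BJ)/def2-SVP in the gas phase lies 13.2 kcal/mol under the calculated value.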